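The forecaster could see the structures and the bonds that change. It could see no number from the calculation. I begin with the same drawing: `[c:3]1([n:7][n:6][c:2](-c2ccc(cc2)C(=O)Nc2nc(n(C(C)C)cc2)=O)[n:10][n:9]1)C.[CH:1](=[CH2:8])OC>>n1(C(C)C)ccc(NC(c2ccc([C@@:2]34[CH2:8][C@H:1](OC)[C@:3](C)([N:7]=[N:6]4)[N:9]=[N:10]3)cc2)=O)nc1=O`. In kind, the step is a cycloaddition of an alkene to a tetrazine, as far as the bicycle that still holds nitrogen.

I read the drawing slowly. The six-membered ring of the substrate holds four nitrogens and two carbons, C2 and C3. C2 bears the aryl group. C3 bears a methyl group. In the methyl vinyl ether, C1 bears the methoxy group, and C8 is the methylene end. Two bonds form: C2-C8 and C3-C1. In the product C8-C1 is a single bond, and N7-N6 and N10-N9 are double bonds. I commit to that reading before any energy.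

Now the reasoning from the structures. The forecaster reasoned that the methoxy group made C8 the most nucleophilic site. C8 was expected to open the attack on C2. The forecaster argued that the para amide on the aryl group made C2 the more electrophilic ring carbon. It assumed that C2 could best accept developing charge. The forecaster thought that C1 would take on partial oxocarbenium character at the saddle point. It expected C1 to bond more slowly for that reason. It expected the methyl group on C3 to add slight donation. C2-C8 should therefore be the shorter bond at the saddle point, and C3-C1 should be the longer one.

The forecaster judged that this tetrazine was only mildly activated. The methyl vinyl ether should be a good partner. The forecaster expected distortion of both partners. It thought that disrupting the ring would cost energy. It expected orbital interaction to repay part of that cost. It reasoned that attraction between the flat ring and the alkene in the gas phase would lower the barrier. The forecaster concluded with one barrier and two lengths.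

I turn to the calculation. The source of both geometries and energies is a neural network potential, OrbMol v2. The potential mimics ωB97M-V in def2-TZVPD. A small network trained on related steps at the potential's target DFT level corrected both geometries and energies. Values are gas-phase electronic energy, counted from the separated molecules.

How high is the climb? The computation gives an activation barrier of 15.5 kcal/mol. The blind guess of 9.5 kcal/mol for the barrier ended up 6.0 kcal/mol too low. For the whole step I note an energy change of -16.7 kcal/mol, between the isolated, relaxed molecules of both sides. One starting conformer lies behind the barrier.

Now I look inside the saddle point. Wiberg bond orders and charges stem from GFN2-xTB. The two new bonds show a C2-C8 bond order of 0.42 at the transition state and a C3-C1 bond order of 0.26. The alkene bond carries a C8-C1 bond order of 1.42. Around C2 the ring has an N6-C2 bond order of 1.19 and a C2-N10 bond order of 1.17. Around C3 I read a C3-N7 bond order of 1.24 and a C3-N9 bond order of 1.24. The nitrogen pairs carry an N7-N6 bond order of 1.54 and an N10-N9 bond order of 1.56.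

Then I weigh the two partners. The substrate has taken up electron density at the transition state, and the methyl vinyl ether has given up electron density at the saddle point.

The last question is the length of each new bond. I fix the scale with C2-C8 of length 1.55 Å at the end of the path and a C3-C1 distance of 1.56 Å in the path's last minimum. The optimised saddle point shows a C2-C8 length of 1.99 Å. The guess of 2.07 Å for C2-C8 turned out 0.08 Å too long. The other new bond shows a C3-C1 distance of 2.20 Å at the transition state. The guess of 2.46 Å for C3-C1 lay 0.26 Å too long.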